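Named by their atom labels, the bonds to be made and broken are those of `O=C(C(F)(F)F)[C:3]#[N+:2][S-:1].CCS(=O)(=O)[C:8]#[N:4]>>CCS(=O)(=O)[c:8]1[s:1][n:2][c:3](C(=O)C(F)(F)F)[n:4]1`. The step drawn here, read from left to right, is a 1,3-dipolar cycloaddition of a nitrile sulfide to a nitrile.

Two new bonds appear on the product side, C3-N4 and S1-C8, and each joins an atom of one reactant to an atom of the other. No bond between two atoms is drawn as gone altogether. C3-N2 and N4-C8 are triple bonds on the left, and on the right each is a ring bond that is no longer triple.

The first reactant, `O=C([C:3]#[N+:2][S-:1])C(F)(F)F`, is a chain of S1, N2 and C3. S1 carries the formal negative charge and N2 the formal positive charge. Beyond N2, C3 has one further neighbour, a carbonyl carbon that bears a trifluoromethyl group. The second reactant, `CCS(=O)(=O)[C:8]#[N:4]`, is a nitrile whose carbon, C8, is bonded to the sulfur of an ethylsulfonyl group; N4 is the terminal atom, with no other substituent.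

The product, `CCS(=O)(=O)[c:8]1[n:4][c:3](C(=O)C(F)(F)F)[n:2][s:1]1`, is a neutral molecule with a five-membered ring, a thiadiazole, in which the atoms run S1, N2, C3, N4, C8 and back to S1. In that ring, S1 and N2 remain neighbours, and N4 stands between the two carbons. C3 bears the trifluoroacetyl group, and C8 bears the ethylsulfonyl group and is bonded to both S1 and N4.

Both levels are run on one set of geometries, from B3LYP-D3(BJ)/def2-SVP; a reaction energy is the difference between the separate, relaxed molecules of the two sides; the energies are electronic, in the gas phase. At M06-2X/def2-TZVP this step's reaction energy is -63.9 kcal/mol; at ωB97M-V/def2-TZVP it is -69.1 kcal/mol; the shift is -5.2 kcal/mol. Among the 61 steps counted for this class, the median shift is -5.0 kcal/mol and eight of ten fall between -5.6 kcal/mol and -4.2 kcal/mol; this step is among those counted and lies inside that span. As to a further step of the class, the class's rule gives its reaction energy at ωB97M-V/def2-TZVP as the one at M06-2X/def2-TZVP less 5.0 kcal/mol, usually to within 0.8 kcal/mol, that span's farthest reach from its median; that margin is on the change of level alone. Worked on this step, -63.9 kcal/mol less 5.0 kcal/mol makes -68.9 kcal/mol; the calculation at ωB97M-V/def2-TZVP has -69.1 kcal/mol, 0.2 kcal/mol away, inside the margin.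

How often such an estimate holds was counted on some computed cases of the class; for further cases it may hold less often.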